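`CC(=O)[N:8]=[C:5]=O.[H]/N=[CH:6]\N`

The ring of four reacting atoms at the saddle point, made up of C5, C6, H6 and N8, belongs to this reaction: `CC(=O)[N:8]=[C:5]=O.[H]/N=[CH:6]\N>>[H]/N=[C:6](\N)[C:5](=O)[NH:8]C(C)=O`. What changes in this step is this: a carbon-carbon bond forms, a hydrogen-nitrogen bond forms, a carbon-hydrogen bond breaks and a carbon-nitrogen double bond becomes a single bond; the class of this step holds steps that start from two molecules, taken from a public data set and computed anew, that share one pattern of such changes with it. The class takes in which changing bonds share an atom and leaves out all else in a structure; in size the members go up to 10 non-hydrogen atoms. One molecule, acetyl isocyanate, is an open chain: an acetyl group stands on N8, N8 is doubly bonded to C5, and C5 is doubly bonded to an oxygen atom. C5 bears nothing else, and N8 bears no hydrogen. The other molecule, formamidine, has one carbon atom, C6. This carbon bears the hydrogen H6, an amino group and an imine nitrogen that carries its own hydrogen. Two of the reacting atoms therefore come from each molecule: C5 and N8 from acetyl isocyanate, C6 and H6 from formamidine. The C6-H6 bond breaks and the N8-H6 bond forms. In the same step the C5-C6 bond forms, and N8-C5 drops to a single bond. The new C5-C6 bond joins the two molecules into one open chain. In the product, C6 bears C5 and its two nitrogen atoms, C5 is a carbonyl carbon between C6 and N8, and N8 is an amide nitrogen bearing the former H6, C5 and the acetyl group. One level throughout, B3LYP-D3(BJ)/def2-SVP, gas phase, geometries and harmonic frequencies included; in this class two molecules meet at the saddle point; each barrier is taken from the separated molecules. The energy that vibrations keep at absolute zero, the zero-point energy, differs between starting point and saddle point: that difference is added to the electronic barrier. A correction of -2.6 kcal/mol leads from this step's barrier of 64.7 kcal/mol in electronic energy to 62.1 kcal/mol with zero-point energy. 75 steps counted for the class: a median correction of -1.8 kcal/mol, four in five between -2.5 kcal/mol and -0.5 kcal/mol; this step's correction lies under that range. To estimate a further step of this class, take 1.8 kcal/mol off its electronic barrier and expect to be within 1.3 kcal/mol, as for at least four in five counted steps. Applied here the rule yields 62.9 kcal/mol, the calculation 62.1 kcal/mol; that leaves 0.8 kcal/mol, which is inside the margin; the margin is the greater distance from the median to an end of the range, so a step past the end nearer the median may still fall inside it.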